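How far does the barrier of this step differ from one level of theory to another?

Let us begin with the bonds that have to be made and broken, and read them off the reaction as drawn: `C[C:5](C)=[C:4]=O.CC(Cl)=[C:2]=[O:7]>>C/C(Cl)=[C:2]1/[C:5](C)(C)[C:4](=O)[O:7]1`. C5-C2 forms, and C4-O7 forms. C5-C4 drops to a single bond, and C2-O7 drops to a single bond. C5 is the carbon with the two methyl groups, and C4 is its neighbour in the same molecule. C2 and O7 belong to the other molecule, the one with the chlorine. Each molecule therefore brings two atoms to the new ring. Walk around the product, `C/C(Cl)=[C:2]1\[O:7][C:4](=O)[C:5]1(C)C`, and you pass C2, C5, C4 and O7, so a four-membered ring closes. The carbon with the chlorine stays outside that ring, double-bonded to C2.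

The step drawn here, read from left to right, is a [2+2] cycloaddition of two ketenes to a 4-alkylidene beta-lactone (the diketene type).

Now to your question. The saddle point and the minima on both sides were optimised at B3LYP-D3(BJ)/def2-SVP. Two other levels, M06-2X/6-31G(d) and PBE0-D3(BJ)/def2-TZVP, enter as single points on those geometries. Three questions are open. What does each single-point level do to the barrier? How high is the barrier at each level? And how far down does the product lie?

Energies are given in electronic energy at B3LYP-D3(BJ)/def2-SVP in the gas phase, unless something else is named, and a barrier is counted from the separated molecules.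

Start with the shifts. Going from B3LYP-D3(BJ)/def2-SVP to M06-2X/6-31G(d)//B3LYP-D3(BJ)/def2-SVP, in electronic energy in the gas phase, moves the barrier, counted from the separated molecules, by 0.4 kcal/mol, which counts as about the same. The second single-point level comes next. Going from B3LYP-D3(BJ)/def2-SVP to PBE0-D3(BJ)/def2-TZVP//B3LYP-D3(BJ)/def2-SVP, in electronic energy in the gas phase, moves the barrier, counted from the separated molecules, by 0.9 kcal/mol, which counts as about the same.

With both shifts in hand, we can turn to the barriers themselves. Keeping the structures of the saddle point and of the minima on both sides as B3LYP-D3(BJ)/def2-SVP gave them, the barrier in electronic energy above the separated molecules in the gas phase is 11.5 kcal/mol at B3LYP-D3(BJ)/def2-SVP, 11.9 kcal/mol at M06-2X/6-31G(d) and 10.6 kcal/mol at PBE0-D3(BJ)/def2-TZVP.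

The last question looks at the product, taken in the same order of levels. The calculation arrives at a -41.1 kcal/mol reaction energy in electronic energy between the separate, relaxed molecules of the two sides at B3LYP-D3(BJ)/def2-SVP in the gas phase. Next comes a -46.1 kcal/mol reaction energy in electronic energy between the separate, relaxed molecules of the two sides at M06-2X/6-31G(d)//B3LYP-D3(BJ)/def2-SVP in the gas phase. The list closes with a -43.5 kcal/mol reaction energy in electronic energy between the separate, relaxed molecules of the two sides at PBE0-D3(BJ)/def2-TZVP//B3LYP-D3(BJ)/def2-SVP in the gas phase.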